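I start with what is drawn. One partner is `C/[CH:1]=[CH:9]/N`. C1 carries a methyl group and C9 carries an amino group, and the two carbons share a double bond. The other partner is `C[NH:2][CH:6]=O`. N2 carries a methyl group and one hydrogen, and it is bonded to C6, the formyl carbon with its oxygen. The product is `C[CH:1]([CH:9](N)[CH:6]=O)[NH:2]C`.

I list the changes. C6-C9 forms. N2-C1 forms. N2-C6 breaks. C9-C1 drops to a single bond. So the alkene goes in between N2 and C6, and the reacting atoms make a ring of four atoms at the transition state.

What would one expect from the structures alone? The forecaster reasoned that a four-centre transfer of a single bond across a double bond should be costly. It reasoned that the amino group on C9 would push density toward C1. To the forecaster N2 was the rich end of the amide and C6 the poor end. The forecaster concluded that the required connections would run against both polarities. It thought that the partial double-bond character of N2-C6 would have to be given up as well, and that nothing would pay this back. A very high barrier was therefore expected. On timing, the forecaster argued that C6-C9 should take shape first, since C6 could accept density while N2 stayed attached. N2-C6 was expected to loosen only afterwards, with N2 swinging over to C1 at the end. The forecaster pictured a motion in two stages through one saddle, and it expected that saddle near the middle of the path.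

Now I walk the path. I fix the conventions: the level is B3LYP-D3(BJ)/def2-SVP in the gas phase and the energies are given in electronic energy, unless something else is named; a barrier is counted from the complex of the two partners. Also, by bond order is meant the Wiberg bond order in the IAO basis, by charge the IAO charge.

I look at the start of the stretch. Where do the four atoms stand there? In the calculation, at 3% of the stretch of the path in which the bonds change the electronic energy at B3LYP-D3(BJ)/def2-SVP in the gas phase is 27.5 kcal/mol above the complex of the two partners, with C6-C9 at 2.41 Å (bond order 0.05), N2-C1 at 2.51 Å (0.00), N2-C6 at 1.40 Å (1.12).

Next question: how high is the top? The path's summit shows a barrier in electronic energy above the complex of the two partners at B3LYP-D3(BJ)/def2-SVP in the gas phase that comes to 63.4 kcal/mol. Beside it stands a barrier in electronic energy above the complex of the two partners at ωB97M-V/def2-TZVP//B3LYP-D3(BJ)/def2-SVP in the gas phase that comes to 62.9 kcal/mol. On the height, the blind forecast of 50.0 kcal/mol for the barrier in electronic energy above the complex of the two partners at B3LYP-D3(BJ)/def2-SVP in the gas phase was 13.4 kcal/mol too low.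

Where does that top lie? The transition state comes at 41% of the stretch of the path in which the bonds change. The blind forecast that the transition state would be central holds: judged by how far the bond changes have come, the transition state is central.

I move past the summit and look at all three bonds again. The optimised path has this: at 52% of the stretch of the path in which the bonds change the electronic energy at B3LYP-D3(BJ)/def2-SVP in the gas phase is 58.0 kcal/mol above the complex of the two partners, with C6-C9 at 1.72 Å (bond order 0.74), N2-C1 at 1.89 Å (0.66), N2-C6 at 1.61 Å (0.71). The forecast that N2 would swing over to C1 at the end does not hold: here the forming of N2-C1 is already ahead of the breaking of N2-C6.

Now the sequence of the carbon-carbon bond and the amide bond. The computed marks are that C6-C9 is half changed at 38% of the stretch of the path in which the bonds change and that N2-C6 is half changed at 57% of that stretch. As for the sequence, the blind forecast that C6-C9 would change before N2-C6 along the path holds: along the path N2-C6 lags behind C6-C9.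

One question is left: how many stages does the motion have? Regarding the shape of the path, the forecast that the path would run in two stages does not hold: along the path the bonds change in one stage.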